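The forecaster could see the structures and which bonds change. It could see no number from the calculation. The reaction as drawn is `S1/C(C(=O)N([C@H]([C@@]([O-:8])([NH+:7]2CCCC2)OCC(F)(F)F)C(C)C)C1=S)=C\c1ccc(cc1)F.c1[c:1](=[O:10])[nH:5]ccc1>>c1(ccc(F)cc1)/C=C1\SC(N(C1=O)[C@@H](C(C)C)[C@](OCC(F)(F)F)([N:7]1CCCC1)[OH:8])=S.[OH:10][c:1]1cccc[n:5]1`.

The change drawn is a proton relay through 2-pyridone which converts a zwitterionic tetrahedral adduct into the neutral one.

On the left stands the substrate. O8 carries the negative charge and N7 the positive one, with H7 on N7. Both O8 and N7 sit on one carbon, which also bears the trifluoroethoxy group. The pyridone carries H5 on N5, and O10 is its carbonyl oxygen. In the products the former H5 sits on O8 and the former H7 sits on O10. The bonds O8-H5 and H7-O10 form, and N7-H7 and N5-H5 break.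

The forecaster reasoned that separated charges on neighbouring atoms should be very costly in the gas phase. It expected the reactant side to lie high and neutralisation to release a great deal of energy. The step should be strongly downhill, and the saddle point should lie low. To the forecaster the only real cost was reorganising the contacts between the partners and a small loss of amide character in the pyridone. It also expected thermal corrections to shrink the barrier, since the shifting protons should lose zero-point energy at the transition state.

The forecaster judged the alkoxide oxygen O8 to be the strongest driving partner. It expected H5 to lie near the centre between N5 and O8 at the saddle point, or somewhat past it towards O8. The ammonium proton H7 should stay mainly bound to N7 and sit in close contact with O10. The forecaster argued that the growing negative charge on the pyridone should pull H7 across behind the saddle point.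

A neural network potential named OrbMol v2 yielded both geometries and energies. Barriers count from the starting minimum, as gas-phase free energy (298 K and 1 atm, low modes after Grimme); at the start of the path the molecules form a single complex.

The step has a -0.9 kcal/mol reaction energy, between the two end minima, with the products together as one complex. At this level, and between these minima, the step is less downhill than the forecaster expected. Next comes a barrier of 1.9 kcal/mol. The blind forecast of 3.0 kcal/mol for the barrier turned out 1.1 kcal/mol too high. The start is one located arrangement of the partners, in one conformer, which need not be the lowest.

What I want to know as a synthetic chemist is where the two protons sit. In the reactant the calculation yields N5-H5 at 1.05 Å at the path's reactant end and N7-H7 at 1.04 Å at the start of the path. In the product the new bonds have an O8-H5 length of 0.99 Å at the path's end and H7-O10 at 1.00 Å in the path's last minimum.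

Now the saddle point, one atom at a time. Bond orders are of Wiberg's kind, by GFN2-xTB. On the pyridone nitrogen, the transition state shows N5-H5 at 1.36 Å in the transition state, with an N5-H5 bond order of 0.35. On the ring nitrogen of the substrate, the same structure has N7-H7 measuring 1.11 Å at the saddle, with an N7-H7 bond order of 0.68. The carbonyl group of the pyridone comes in with an O10-C1 bond order of 1.39.

Then the two new bonds. On O8 the optimised structure has an O8-H5 bond order of 0.52 and O8-H5 at 1.14 Å in the transition structure. The guess of 1.20 Å for O8-H5 lay 0.06 Å too long. On O10 the saddle point has an H7-O10 bond order of 0.21 and H7-O10 at 1.47 Å at the transition state. The guess of 1.45 Å for H7-O10 ended up 0.02 Å too short. The potential was fitted to ωB97M-V/def2-TZVPD. To agree with DFT on like steps, the energy of the saddle point was lowered by three tenths of a kcal/mol.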